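The thiazolidine ring of compound P, `S1C[CH2:1][N:4]([C@@H:6]1CC)[C:2]([c:3]1cc2sc(nc2cc1)-c1c(cc(CN2CC(C(O)=O)C2)cc1)F)=[O:5]`, is joined through a carbonyl group to the benzene half of a benzothiazole. The thiazole half of that fused system carries a fluorophenyl ring, and a methylene on the phenyl ring leads to the nitrogen of an azetidine bearing a carboxylic acid. On the axis, C2 holds O5 and C3, while N4 holds two ring carbons: C6, which also bears an ethyl group and sulfur, and the methylene C1.

Compound Q, `c1c(O)ccc2c1c(n[c:10]([C:7]([N:8]1[CH2:9]CC(Cc3ccccc3)C[CH2:12]1)=[O:11])[nH:13]2)=O`, links a quinazolinone, with a hydroxyl group on its benzene ring, to a piperidine through a carbonyl group. A benzyl group sits on the piperidine carbon opposite N8. Here C7 holds O11 and C10, and C10 stands beside the ring nitrogen that carries H13. N8 holds the ring methylenes C9 and C12.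

Compound R, `n1(-c2c(c[c:14](cc2)[C:17](=[O:19])[N:18]2[CH2:16]C[C@@H]([CH2:15]2)Oc2ccccc2C(F)(F)F)OC)cnc(C)c1`, links a benzene ring to a pyrrolidine through a carbonyl group. The benzene ring carries a methoxy group and, opposite C14, a methylimidazole. The pyrrolidine carbon next to C15 bears a phenoxy group with a trifluoromethyl substituent beside its oxygen. C17 holds O19 and C14, and N18 holds the methylenes C15 and C16.

In each the step is a turn around the bond from carbon to nitrogen of a tertiary amide. Each carbonyl carbon in the set also carries an aromatic ring, and each nitrogen sits in a saturated ring. OrbMol v2 (a neural network potential) yielded both energies and geometries. How do the barriers of the three molecules rank? Values are gas-phase electronic energy, counted from the first minimum. The first case presents a climb of 11.5 kcal/mol to the saddle point for compound P. Each barrier comes from one starting conformer only. C6 and C1 of compound P trade places: C6 is on the side of O5 in the form it leaves, C1 in the form it reaches. The ethyl group travels with C6 throughout. C2-N4 of compound P reads 1.44 Å at the saddle point, against 1.37 Å in the form it leaves and 1.39 Å in the form it reaches. C2-C3 of compound P turns as well on the way. End minus start of compound P comes to 0.4 kcal/mol, and the two count as level. The potential mimics ωB97M-V in def2-TZVPD.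

The second case carries a 22.3 kcal/mol barrier for compound Q. In the form it leaves C12 of compound Q stands on the side of O11, and in the form it reaches C9 does. The drawing makes C12 and C9 of compound Q equivalent: the two ends differ only in how the rest is folded. C7-N8 of compound Q moves from 1.34 Å through 1.44 Å at the transition state to 1.34 Å. H13 stays on its ring nitrogen, and O11 and N8 are the atoms on either side of C7 to follow. In the form it leaves the distance H13···O11 of compound Q is 2.1 Å, at the transition state 3.7 Å, in the form it reaches 2.1 Å. The distance H13···N8 of compound Q reads 2.1 Å in the transition state, against 3.7 Å in the form it leaves and 3.7 Å in the form it reaches. C7-C10 of compound Q turns as well on the way. The end minus the start of compound Q comes to 0.1 kcal/mol, and the two count as level. Each molecule has a single located saddle point here, and more may exist.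

Last comes a 16.5 kcal/mol barrier for compound R. C16 and C15 of compound R trade places: C16 is on the side of O19 in the form it leaves, C15 in the form it reaches. The phenoxy group remains on its pyrrolidine carbon, next to C15, along the whole path. In the form it leaves C17-N18 of compound R is 1.37 Å, at the transition state 1.44 Å, in the form it reaches 1.37 Å. The second minimum of compound R sits 1.5 kcal/mol above the first. These molecules differ in more than the groups next to the axis. A turn about C14-C17 of compound R comes with the motion. The barriers rise in the order compound P, compound R, compound Q.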